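The forecaster had the two drawn structures, the list of bonds that change, and the question. It had no energy, no distance and no optimised geometry. So let us start where it started, with the drawing: `C[Si](C)(C)[N:4]=[N+:1]=[N-:5].CC(=O)[C:3](C)=[CH2:9]>>CC(=O)[C@:3]1(C)[N:4]([Si](C)(C)C)[N:1]=[N:5][CH2:9]1`.

Reading the labels, partner A is `C[Si](C)(C)[N:4]=[N+:1]=[N-:5]`, which bears N1, N4 and N5, and partner B is `[CH2:9]=[C:3](C)C(C)=O`, which bears C3 and C9. N4 is the nitrogen that carries the trimethylsilyl group, N1 is the middle nitrogen, and N5 is the free end of the azide chain. On the other molecule C9 is the methylene end of the double bond, and C3 bears a methyl group and the acetyl group. Two bonds form, N4-C3 and N5-C9. With them a ring of five atoms closes, made of N4, N1, N5, C9 and C3, and the product is `CC(=O)[C@@]1(C)CN=NN1[Si](C)(C)C`. The path in question has the enone in its s-trans shape.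

From that drawing the forecaster reasoned that the azide would act as the nucleophile through N5, probably a mistaken premise, since the nucleophilic end of an azide is the substituted nitrogen, here N4. It thought that C9 should be the carbon that takes such an attack, since it pictured the empty orbital of the enone as being heaviest there. The N5-C9 contact was therefore expected to be the tighter of the two at the saddle point. The forecaster argued that C3, with its methyl and acetyl groups, and N4, with its silyl group, would make the N4-C3 contact costly to close, so that this distance should stay the longer one. On the energy, the forecaster judged that azides would add sluggishly to an ordinary alkene. It thought that the acetyl group should help, while the groups around N4-C3 were expected to add cost, and that the azide would pay for giving up its conjugation ahead of any return from new bonding. The forecaster inferred from the still long contacts that the transition state should be called early.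

Now to the optimised saddle point, taking the geometry to begin with. Between the silylated nitrogen and the substituted carbon the structure has an N4-C3 distance of 2.15 Å at the transition state, set against an N4-C3 distance of 1.49 Å at the product end of the path. The blind forecast of 2.50 Å for N4-C3 at the transition state was 0.35 Å too long. At the methylene end there is an N5-C9 distance of 1.98 Å, and the finished ring has an N5-C9 distance of 1.48 Å at the product end of the path. For this second contact, the blind forecast of 2.05 Å for N5-C9 at the transition state was 0.07 Å too long, which counts as a hit.

Distances alone do not tell how much bonding is in place, and here a convention is needed: by bond order is meant the Wiberg bond order in the IAO basis, by charge the IAO charge, at B3LYP-D3(BJ)/def2-SVP. On that scale N4-C3 stands at 34% of its change in bond order at the transition state, and N5-C9 stands at 47% of its change in bond order. Over the pair, the two forming bonds have made 41% of their change in bond order on average. As to where the saddle point lies between the two ends, the blind forecast that the transition state would be early does not hold: this is a central transition state.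

What does it cost to get there? For the energies, the level is ωB97M-V/def2-TZVP//B3LYP-D3(BJ)/def2-SVP in the gas phase and the energies are given in electronic energy, unless something else is named; a barrier is counted from the complex of the two partners. A useful way to look at the cost is to split it into bending each molecule into its saddle-point shape and what the bent molecules then get back from each other. In that split, the 27.1 kcal/mol of electronic energy to distort partner A, the 9.5 kcal/mol of electronic energy to distort partner B and the electronic interaction energy of -24.6 kcal/mol between them add up to the barrier of 12.0 kcal/mol in electronic energy above the separated molecules at B3LYP-D3(BJ)/def2-SVP in the gas phase.

The ring itself is worth having, and the computed path ends with a reaction energy of -15.4 kcal/mol in electronic energy between the minima at the two ends of the path at ωB97M-V/def2-TZVP//B3LYP-D3(BJ)/def2-SVP in the gas phase. The height of the climb depends on the functional used for the final energy. One of the alternatives yields a barrier in electronic energy above the complex of the two partners at M06-2X/def2-TZVP//B3LYP-D3(BJ)/def2-SVP in the gas phase that comes to 27.9 kcal/mol. Another comes out with a barrier in electronic energy above the complex of the two partners at PBE0-D3(BJ)/def2-TZVP//B3LYP-D3(BJ)/def2-SVP in the gas phase that comes to 22.8 kcal/mol. The value that the text takes as its reference is a barrier in electronic energy above the complex of the two partners at ωB97M-V/def2-TZVP//B3LYP-D3(BJ)/def2-SVP in the gas phase that comes to 25.8 kcal/mol. The blind forecast of 24.0 kcal/mol for the barrier in electronic energy above the complex of the two partners at ωB97M-V/def2-TZVP//B3LYP-D3(BJ)/def2-SVP in the gas phase was 1.8 kcal/mol too low, which counts as a hit.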